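Start with what you can read off the drawing, `CC(=O)[CH:9]=[N+:5]=[N-:7].N#C[C:6]#[C:8]C#N>>CC(=O)[C@H:9]1[N:5]=[N:7][C:8](C#N)=[C:6]1C#N`: C9 carries an acetyl group and one hydrogen, while C6 and C8 each carry a cyano group. The step drawn here, read from left to right, is a 1,3-dipolar cycloaddition of a diazo compound to an alkyne. What stands on the left? You have the diazo compound `CC(=O)[CH:9]=[N+:5]=[N-:7]`, whose chain of C9, N5 and N7 has a positive formal charge on N5 and a negative one on N7, and the alkyne `N#C[C:6]#[C:8]C#N`, with its triple bond C6-C8 between the two cyano groups. What stands on the right? You have one neutral molecule, `CC(=O)[C@H:9]1[N:5]=[N:7][C:8](C#N)=[C:6]1C#N`, built around a ring of five atoms: C9, N5, N7, C8 and C6. Which bonds are new? C9-C6 forms at one end of the chain, and N7-C8 forms at the other. Which bonds are gone? Nothing breaks in the drawing: C9-N5 drops to a single bond, and C6-C8, a triple bond on the left, is a double bond on the right. What has become of C9? In the product it is a stereocentre, with single bonds to hydrogen, the acetyl carbon, N5 and C6, and the drawing gives it one configuration. Each reaction energy is taken between the separate, relaxed molecules of the two sides; only the level of the energy changes: the geometries are those of B3LYP-D3(BJ)/def2-SVP; the comparison is of electronic energies in the gas phase. From B3LYP-D3(BJ)/def2-SVP to B3LYP-D3(BJ)/def2-TZVP this step's reaction energy goes from -40.4 kcal/mol to -35.3 kcal/mol: the reaction energy shifts by +5.1 kcal/mol. Within the class, over 479 counted steps, the same change of level shifts the reaction energy by +5.4 kcal/mol in the median, by +4.5 kcal/mol to +7.5 kcal/mol in eight of ten; this step is among those counted and lies inside that span. For a further step in this class, its reaction energy at B3LYP-D3(BJ)/def2-SVP plus 5.4 kcal/mol stands for the one at B3LYP-D3(BJ)/def2-TZVP, give or take 2.1 kcal/mol, as far as that span reaches from the median; the margin is on the shift between the two levels alone, not on how accurate either level is. For this step the rule yields -40.4 kcal/mol plus 5.4 kcal/mol, that is -35.0 kcal/mol; the calculation at B3LYP-D3(BJ)/def2-TZVP has -35.3 kcal/mol, a gap of 0.3 kcal/mol, inside the margin. For steps much like this one the more reliable ωB97M-V/def2-TZVP puts the reaction energy about 11 kcal/mol lower than B3LYP-D3(BJ)/def2-TZVP does, which would make it about -46 kcal/mol for this step.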